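`CC[N:6](/[CH:8]=[N:3]/c1c(F)c(F)c(F)c(F)c1F)[C:4](C)=O`

C4-N3 has to be made and C4-N6 has to be broken in `CC[N:6](/[CH:8]=[N:3]/c1c(F)c(F)c(F)c(F)c1F)[C:4](C)=O>>CC/[N:6]=[CH:8]/[N:3](c1c(F)c(F)c(F)c(F)c1F)[C:4](C)=O`. As drawn, from left to right, this step is a 1,3-shift of an acyl group between the two nitrogens of an amidine.

Read the two sides atom by atom, the way you would check a scheme in a synthesis plan. On the left, N6 carries an ethyl group, the acetyl group through C4, and C8. C8 has one hydrogen and a double bond to N3, and N3 carries the pentafluorophenyl ring. On the right, the acetyl group is attached to N3, next to the ring and C8, and N6 keeps its ethyl group. The drawing also swaps the double bond. N6-C8 rises to a double bond. C8-N3 drops to a single bond. C8 keeps its hydrogen, and the ring with its five fluorines stays on N3. The two sides are isomers.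

Anyone planning work with either isomer has two plain questions. How high is the saddle point between them? And what does a change of level do to that figure? The saddle point and the minima on both sides were optimised at B3LYP-D3(BJ)/def2-SVP. The two other levels, B3LYP-D3(BJ)/6-31G(d) and PBE0-D3(BJ)/def2-TZVP, are single points on those geometries. For the energies, here the level is B3LYP-D3(BJ)/def2-SVP in the gas phase, energies are told in electronic energy and a barrier is measured from the reactant at its lowest located minimum, save where something else is named.

Start with the level that swaps the basis set alone: in electronic energy in the gas phase, the change from B3LYP-D3(BJ)/def2-SVP to B3LYP-D3(BJ)/6-31G(d)//B3LYP-D3(BJ)/def2-SVP moves the barrier, counted from the reactant at its lowest located minimum, by 0.3 kcal/mol: the two values count as about the same. The next single point swaps both parts of the name: in electronic energy in the gas phase, the change from B3LYP-D3(BJ)/def2-SVP to PBE0-D3(BJ)/def2-TZVP//B3LYP-D3(BJ)/def2-SVP moves the barrier, counted from the reactant at its lowest located minimum, by 0.4 kcal/mol: the two values count as about the same.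

That leaves the height itself. For the acetyl group to get from N6 to N3, with the saddle point and the minima on both sides kept as optimised at B3LYP-D3(BJ)/def2-SVP, the barrier in electronic energy above the reactant at its lowest located minimum in the gas phase comes to 38.2 kcal/mol at B3LYP-D3(BJ)/def2-SVP, 38.5 kcal/mol at B3LYP-D3(BJ)/6-31G(d) and 38.6 kcal/mol at PBE0-D3(BJ)/def2-TZVP.

Now the energy gap between the two isomers, taken level by level in the same order. The home level of the geometries puts it at a reaction energy of 5.5 kcal/mol at B3LYP-D3(BJ)/def2-SVP in the gas phase, in electronic energy, between the reactant and the product, each at its lowest located minimum. The first single point gives a reaction energy of 5.3 kcal/mol at B3LYP-D3(BJ)/6-31G(d)//B3LYP-D3(BJ)/def2-SVP in the gas phase, in electronic energy, between the reactant and the product, each at its lowest located minimum. The second single point gives a reaction energy of 5.8 kcal/mol at PBE0-D3(BJ)/def2-TZVP//B3LYP-D3(BJ)/def2-SVP in the gas phase, in electronic energy, between the reactant and the product, each at its lowest located minimum.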